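I start with what the forecaster could see. It had the two drawn molecules, the list of bonds that change, the level and the medium. It had no computed number at all. I keep that in mind and read the structures myself.

The reaction is `N[CH:2]=[CH2:4].O=[C:1](NO)[CH2:5]O>>N[CH:2]([CH2:4][C:1](=O)NO)[CH2:5]O`. Partner A is `O=[C:1]([CH2:5]O)NO`, which bears C1 and C5, and partner B is `[CH2:4]=[CH:2]N`, which bears C2 and C4. In the drawn structures C1 is a carbonyl carbon that carries the hydroxylamine nitrogen. C5 is the neighbouring methylene carbon with a hydroxyl group. C2 bears the amino group. C4 is the terminal methylene end of the double bond. Two bonds form: C4-C1 is a new bond, and C2-C5 is a new bond. One bond breaks: C5-C1 is lost. The alkene ends up sitting between C1 and C5. The four reacting atoms form a ring of four at the transition state.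

Now the forecast, step by step. The forecaster reasoned that a four-centre exchange of this kind should be electronically disfavoured. It thought that cutting a carbon-carbon single bond next to a carbonyl would cost a great deal. The forecaster argued that the amino group should make C4 the nucleophilic end, so attack on C1 would be the natural opening motion. It reasoned that C5 would have nothing to steady it as it departs. Nothing, in the forecaster's view, would make the migration to C2 easy, so it expected a barrier above usual pericyclic values. For the geometry, the forecaster expected C4-C1 to be the longer of the two contacts at the saddle point, since it thought that addition would lead and cleavage would lag; that inference about the length is mistaken, as a leading addition would shorten C4-C1. The forecaster judged that the step should release only some energy, and with its expected barrier it guessed a transition state in the middle of the path.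

I move to the computed structure. I take the geometry before any energy. The new bond at the carbonyl carbon comes up. The optimised saddle point has a C4-C1 distance of 1.54 Å at the transition state. On this contact: the forecast of 2.15 Å for C4-C1 was 0.61 Å too long. For scale I note a C4-C1 distance of 1.51 Å at the product end of the path.

Next is the bond that has to go. At the start of the path there is a C5-C1 distance of 1.52 Å at the reactant end of the path. The saddle point shows a C5-C1 distance of 1.86 Å at the transition state. The forecast of 2.05 Å for C5-C1 was 0.19 Å too long. The remaining contact of the ring is C2-C5, and here I find a C2-C5 distance of 2.36 Å.

What moves in the imaginary mode? The structure carries a single imaginary frequency of 576i cm-1. I ask which stretch it is made of: of the stretching of the three forming and breaking bonds in the imaginary mode, C5-C1 makes up 75%, and of the stretching of the three forming and breaking bonds in the imaginary mode, C4-C1 makes up 3%.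

Now the cost. I need a convention for the energies: the level is ωB97M-V/def2-TZVP//B3LYP-D3(BJ)/def2-SVP in the gas phase and the energies are given in electronic energy, unless something else is named; a barrier is counted from the separated molecules. I split the climb into its parts: the 74.4 kcal/mol of electronic energy to distort partner A, the 26.1 kcal/mol of electronic energy to distort partner B and the electronic interaction energy of -44.4 kcal/mol between them add up to the barrier of 56.1 kcal/mol in electronic energy above the separated molecules at B3LYP-D3(BJ)/def2-SVP in the gas phase. Then I check how the climb depends on the functional: keeping the structures of the saddle point and of the minima on both sides as B3LYP-D3(BJ)/def2-SVP gave them, the barrier in electronic energy above the separated molecules in the gas phase is 56.1 kcal/mol at B3LYP-D3(BJ)/def2-SVP, 58.7 kcal/mol at M06-2X/def2-TZVP and 58.2 kcal/mol at ωB97M-V/def2-TZVP. As for the height: the blind forecast of 65.0 kcal/mol for the barrier in electronic energy above the separated molecules at ωB97M-V/def2-TZVP//B3LYP-D3(BJ)/def2-SVP in the gas phase was 6.8 kcal/mol too high.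

One question is left. Where on the path does the saddle point sit? For that I need bond orders, and by bond order is meant the Wiberg bond order in the IAO basis, by charge the IAO charge, at B3LYP-D3(BJ)/def2-SVP. I go through the ring bond by bond. C4-C1 has covered 91% of the way to its product bond order at the transition state. C5-C1 has covered 40% of the way to its product bond order. C2-C5 has covered 21% of the way to its product bond order. The electron count of the fragments belongs here too: partner B has given up 0.54 e of charge at the transition state. The three bonds are then averaged: on average the three forming and breaking bonds stand at 51% of their change in bond order at the transition state. Regarding the place on the path, the blind forecast that the transition state would be central holds: the transition state is central.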